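`c1(c(ccc(/C=C(\C)C(=O)N[C@H]2[C@@H](O)[C@H]3[C@@H]([C@H](O)[C@H]2O)OCO3)[c:7]1)OCc1ccccc1)OC[CH:3]=[CH2:9]`

Student: When the radical at C7 closes onto the allyl group, what does that cost?

Tutor: Let me sharpen that: how close do C9 and C7 stand at the transition state, and how high is the barrier there? Look at the drawing: `c1(c(ccc(/C=C(\C)C(=O)N[C@H]2[C@@H](O)[C@H]3[C@@H]([C@H](O)[C@H]2O)OCO3)[c:7]1)OCc1ccccc1)OC[CH:3]=[CH2:9]>>O[C@@H]1[C@H]([C@H]([C@H]([C@@H]2OCO[C@@H]21)O)NC(=O)/C(C)=C/c1[c:7]2c(c(OCc3ccccc3)cc1)OC[CH:3][CH2:9]2)O`. Without labels, the reactant is `O[C@H]1[C@@H]2[C@H]([C@H](O)[C@@H]([C@@H]1O)NC(/C(C)=C/c1[c]c(c(OCc3ccccc3)cc1)OCC=C)=O)OCO2` and the product is `O[C@@H]1[C@@H]([C@H](O)[C@@H](O)[C@@H]2[C@H]1OCO2)NC(=O)/C(C)=C/c1c2C[CH]COc2c(cc1)OCc1ccccc1`. These plain forms put the unpaired electron on C7 in the reactant and on C3 in the product.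

The drawing shows a six-membered ring closure by an aryl radical on an allyl group.

Now read the atoms. C7 is a carbon of the benzene ring, flanked by two substituted ring carbons: one carries the side chain with the amide, the other carries the oxygen of the allyl group. That oxygen is tied through a methylene group to C3, and C3 is double-bonded to the terminal carbon C9. The benzyloxy group stands on the ring carbon next to the allyl oxygen's carbon, and the amide nitrogen carries the hydroxylated ring system; neither is bonded to C3, C7 or C9.

C9-C7 forms. C9-C3 becomes a single bond. How long is the forming bond at the transition state? And has the double bond stretched there?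

The transition state has C9-C7 measuring 2.34 Å at the saddle and a C9-C3 distance of 1.34 Å at the transition state. Beside it, the reactant has C9-C3 measuring 1.32 Å at the reactant end. The product has C9-C7 of length 1.51 Å at the end of the path and a C9-C3 distance of 1.49 Å at the product end.

What is the barrier, then? Here, the scale is gas-phase electronic energy, from the path's first minimum. Energies and structures come from OrbMol v2, which is a neural network potential. The climb to this transition state comes out as a 6.1 kcal/mol barrier. The barrier rests on a single starting conformer.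

Where does the step finish? The calculation closes it with a -38.0 kcal/mol reaction energy, between the two end minima. The potential was built to copy ωB97M-V with def2-TZVPD.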